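In `NC[CH:9]([NH2:2])[CH2:6]N.[NH:7]=[CH2:3]>>[H]/[N:2]=[CH:9]/CN.N[CH2:6][CH2:3][NH2:7]`, amino groups sit on or next to both reacting carbons of the triamine: C9, the central carbon of a three-carbon chain, carries the amino nitrogen N2 and one hydrogen, and its neighbour C6 is a methylene carbon with an amino group of its own. The other molecule is an imine, with C3 as a methylene end doubly bonded to N7, which carries one hydrogen. What changes in this step is this: a carbon-carbon bond forms, a hydrogen-nitrogen bond forms, a carbon-carbon bond breaks, a hydrogen-nitrogen bond breaks, a carbon-nitrogen single bond becomes a double bond and a carbon-nitrogen double bond becomes a single bond; the class of this step holds steps that start from two molecules, taken from a public data set and computed anew, that share one pattern of such changes with it. Of a structure only the changing bonds, and which of them have an atom in common, decide on membership; 10 non-hydrogen atoms is the largest member's size. C9 also carries an aminomethyl group, which is separate from the one built on C6. C6-C9 breaks, detaching C6 and its amino group from the chain, and C6-C3 forms, joining that unit to the methylene end of the imine. H2, one of the two hydrogens on N2, passes to N7: H2-N2 breaks and N7-H2 forms. C9-N2 rises to a double bond, and C3-N7 drops to a single bond. At the saddle point the reacting atoms form a ring of six atoms: C6, C3, N7, H2, N2 and C9. The products are a new imine, in which C9 bears one hydrogen and N2 bears one hydrogen, and a diamine, in which the new C6-C3 bond links two methylene carbons and N7 is an amino nitrogen holding the former H2. The two barriers told here count from the separated molecules; in this class two molecules meet at the saddle point; all at B3LYP-D3(BJ)/def2-SVP in the gas phase, the geometries and harmonic frequencies too. A barrier with zero-point energy is the electronic barrier plus the change in the energy that vibrations retain at absolute zero. This step's barrier: 60.3 kcal/mol in electronic energy, 58.3 kcal/mol with zero-point energy; the correction is -2.0 kcal/mol. Over 91 counted steps of the class: a median correction of -1.6 kcal/mol, -3.0 kcal/mol to -0.1 kcal/mol for four in five; this step's correction lies inside that range. The rule to carry over: electronic barrier less 1.6 kcal/mol gives the barrier with zero-point energy, within 1.5 kcal/mol for at least four in five counted steps. The rule's answer for this step is 58.7 kcal/mol, the calculated barrier 58.3 kcal/mol; they part by 0.4 kcal/mol: inside the margin. On the same geometries the more reliable ωB97M-V/def2-TZVP gives this step an electronic barrier of 71.9 kcal/mol.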